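In `C[CH:8]=[O:4].C=[N:3][CH:9](C)C>>C=[N:3][CH:8](C)[O:4][CH:9](C)C` two bonds have to be made and one broken: N3-C8 and C9-O4 are the new bonds, C9-N3 breaks, and C8-O4 drops to a single bond. Put as a bench chemist draws it with arrows, the carbon C9, with its two methyl groups, moves from N3 over to O4, and N3 picks up the carbonyl carbon C8. The drawing shows no hydrogen changing places. The double bond between N3 and its methylene end stays as drawn. In the product C8 carries N3, O4, a methyl group and one hydrogen, and C9 carries O4, two methyl groups and one hydrogen.

At the saddle point the reacting atoms N3, C8, O4 and C9 form a ring of four atoms. That saddle point and the minima on both sides were optimised at B3LYP-D3(BJ)/def2-SVP in the gas phase; every other level is a single point on those structures.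

Anyone planning around this step has two questions. How high is the climb from the two separated molecules? And how far does that number differ from one level to another? Barriers are counted from the separated molecules; unless something else is named they are given in electronic energy, in the gas phase, at B3LYP-D3(BJ)/def2-SVP. For this exchange of partners the calculation gives a barrier of 57.4 kcal/mol in electronic energy above the separated molecules at B3LYP-D3(BJ)/def2-SVP in the gas phase.

From each further level I want just two things: the barrier, and the shift against the level of the geometry. Take the dispersion term off to begin with. That leaves a barrier of 63.4 kcal/mol in electronic energy above the separated molecules at B3LYP/def2-SVP//B3LYP-D3(BJ)/def2-SVP in the gas phase. At B3LYP-D3(BJ)/def2-SVP, in electronic energy, the D3(BJ) dispersion term lowers the barrier, counted from the separated molecules, by 6.0 kcal/mol.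

Two levels remain, each with a functional of its own and another basis set. The first of them brings a barrier of 65.2 kcal/mol in electronic energy above the separated molecules at M06-2X/def2-TZVP//B3LYP-D3(BJ)/def2-SVP in the gas phase. Going from B3LYP-D3(BJ)/def2-SVP to M06-2X/def2-TZVP//B3LYP-D3(BJ)/def2-SVP, in electronic energy in the gas phase, raises the barrier, counted from the separated molecules, by 7.9 kcal/mol. The second brings a barrier of 63.7 kcal/mol in electronic energy above the separated molecules at ωB97M-V/def2-TZVP//B3LYP-D3(BJ)/def2-SVP in the gas phase. Going from B3LYP-D3(BJ)/def2-SVP to ωB97M-V/def2-TZVP//B3LYP-D3(BJ)/def2-SVP, in electronic energy in the gas phase, raises the barrier, counted from the separated molecules, by 6.3 kcal/mol.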